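Two separate molecules stand at the reactant end of the path: the diazo compound `CC(=O)[C:6](C)=[N+:8]=[N-:3]` and the alkyne `C[C:7]#[C:5]c1ccoc1`. In the diazo compound, C6 carries a methyl group and an acetyl group and is double-bonded to N8, which bears the formal positive charge; N8 is in turn double-bonded to the terminal N3, which bears the formal negative charge. In the alkyne, C5 and C7 are joined by a triple bond; C7 carries a methyl group, and C5 carries a furan ring through one of its ring carbons. The structure drawn on the right is `CC(=O)[C@:6]1(C)[N:8]=[N:3][C:7](C)=[C:5]1c1ccoc1`, a five-membered ring made up of C6, N8, N3, C7 and C5.

As drawn, from left to right, this step is a 1,3-dipolar cycloaddition of a diazo compound to an alkyne.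

Two bonds form: C6-C5 and N3-C7. C6-N8 drops to a single bond. C5-C7 is drawn triple on the left and double on the right, and N8-N3 is drawn double on both sides. The formal charges are absent from the drawing of the ring, where C6 is bonded to its methyl group, its acetyl group, N8 and C5. The acetyl group and the furan ring are drawn alike on both sides.

Following these changes along the path takes two conventions. Throughout, unless something else is named, barriers are counted from the complex of the two partners and given in electronic energy, in the gas phase, at B3LYP-D3(BJ)/def2-SVP. Here, the bond orders are of Wiberg's kind, in the IAO basis.

The pairs to watch are C6 with C5 and N3 with C7, the atoms that the two new bonds join. 2% of the way along the stretch of the path in which the bonds change, the electronic energy at B3LYP-D3(BJ)/def2-SVP in the gas phase lies 15.0 kcal/mol above the complex of the two partners; C6-C5 measures 2.68 Å (bond order 0.05), N3-C7 measures 2.50 Å (0.07).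

Where does the transition state lie? The transition state is reached at 34% of the stretch of the path in which the bonds change. How high does it stand? The calculation gives a barrier that comes to 23.7 kcal/mol above the complex of the two partners, in electronic energy at B3LYP-D3(BJ)/def2-SVP in the gas phase. Beside it stands a barrier that comes to 25.7 kcal/mol above the complex of the two partners, in electronic energy at ωB97M-V/def2-TZVP//B3LYP-D3(BJ)/def2-SVP in the gas phase. The path has a single stage.

How far have the bond changes come at the transition state? Judged by how far the bond changes have come at the transition state, 28% on average (under 40% early, over 60% late), the transition state is early; the per cent of the stretch says where it lies on the way, which is another measure.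

Look again at C6 with C5 and N3 with C7, the atoms of the ring that these two new bonds close. 49% of the way along the stretch of the path in which the bonds change, the electronic energy at B3LYP-D3(BJ)/def2-SVP in the gas phase lies 20.4 kcal/mol above the complex of the two partners; C6-C5 measures 2.18 Å (bond order 0.42), N3-C7 measures 1.96 Å (0.55). The path goes on beyond the point at 49% of that stretch: the energy there is still 59.4 kcal/mol above the minimum at the product end of the path. The step comes out with a -39.0 kcal/mol reaction energy between the minima at the two ends of the path, in electronic energy at B3LYP-D3(BJ)/def2-SVP in the gas phase.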